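Which groups sit on or next to the reacting atoms of `C=C/[CH:9]=[N+:7](/C)[O-:1].NC(=O)[CH:4]=[CH2:2]>>C=C[C@H:9]1[N:7](C)[O:1][CH2:2][C@@H:4]1C(N)=O`? As drawn, from left to right, this step is a 1,3-dipolar cycloaddition of a nitrone to an alkene.

In the nitrone `C=C/[CH:9]=[N+:7](/C)[O-:1]`, C9 carries one hydrogen and a vinyl group, and a double bond joins it to N7. N7 carries a methyl group and O1. The formal charges stand on these last two atoms as drawn: plus on N7, minus on O1.

In the alkene `NC(=O)[CH:4]=[CH2:2]`, C4 carries one hydrogen and a primary amide group, whose carbonyl carbon is bonded directly to C4. C2 is a methylene end with two hydrogens, and C4-C2 is the double bond as drawn.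

Which atoms become bonded? C9-C4 forms, and O1-C2 forms. C9-N7 drops to a single bond, and C4-C2 drops to a single bond. The two carbons that carry a substituent are thus joined to each other, and the oxygen goes to the methylene end. The double bond of the vinyl group and the amide group are drawn unchanged on both sides.

What shape does the saddle point have? There the reacting atoms form a ring of five atoms, and the arrangement is endo, with the amide carbonyl group s-cis to the C4-C2 double bond.

What is new in the product `C=C[C@H:9]1[N:7](C)[O:1][CH2:2][C@@H:4]1C(N)=O`? A five-membered ring runs through C9, N7, O1, C2 and C4. C9 now bears the vinyl group, one hydrogen, N7 and C4, and C4 bears the amide group, one hydrogen, C9 and C2. C2 is a ring methylene bonded to O1, and N7 and O1 carry no formal charge. C9 and C4 are stereocentres as drawn.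

Geometries from B3LYP-D3(BJ)/def2-SVP; on them electronic energies in the gas phase, barriers from the separated molecules.

Between B3LYP/def2-SVP and B3LYP-D3(BJ)/def2-SVP this step's barrier moves by -8.7 kcal/mol: from 13.4 kcal/mol to 4.7 kcal/mol.

Eight of ten of the 299 steps of its class computed alike show a move between -10.1 kcal/mol and -7.3 kcal/mol, with a median of -8.6 kcal/mol: this step lies inside that span.

What to allow for on a next step of this class computed alike: 1.5 kcal/mol around the barrier at B3LYP/def2-SVP with the class's median added, as in eight of ten or more of these steps.

On this step itself 13.4 kcal/mol with the median added gives 4.8 kcal/mol, 0.1 kcal/mol from the 4.7 kcal/mol at B3LYP-D3(BJ)/def2-SVP: within that allowance; without the median added the miss is 8.7 kcal/mol; this step is itself among the 299 steps counted.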